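`C[C:8](=O)[C@@:6]1(C)[CH:3]=[CH:9][C:2](c2ccccn2)=[CH:5]1>>C[C:8](=O)[C@H:5]1[C:6](C)=[CH:3][CH:9]=[C:2]1c1ccccn1`

`C[C:8](=O)[C@@:6]1(C)[CH:3]=[CH:9][C:2](c2ccco2)=[CH:5]1>>C[C:8](=O)[C@H:5]1[C:6](C)=[CH:3][CH:9]=[C:2]1c1ccco1`

One class holds both reactions shown: taken from left to right as drawn, either one is a [1,5]-sigmatropic shift of an acyl group around a cyclopentadiene ring.

The 2-pyridyl member and the 2-furyl member share one frame: a five-membered carbon ring made of C6, C3, C9, C2 and C5, with a methyl group and an acetyl group whose carbonyl carbon is C8. On the left-hand side of each reaction stands a cyclopentadiene in which C6 is the ring carbon free of double bonds. C6 holds both the methyl and the acetyl group, and the ring double bonds join C3 to C9 and C2 to C5. On the right-hand side stands an isomer, again a cyclopentadiene, in which C5 is the ring carbon free of double bonds. C5 holds the acetyl group and one hydrogen, and C6 holds the methyl group alone. The bond changes are the same in both members. C8-C5 is a new bond, and C8-C6 is lost. C6-C3 rises to a double bond and C2-C9 rises to a double bond; C5-C2 drops to a single bond and C9-C3 drops to a single bond. The one group that differs is the ring on C2: a pyridine ring joined through its carbon next to nitrogen in the 2-pyridyl member, a furan ring joined through its carbon next to oxygen in the 2-furyl member. On the left-hand side that group stands on a carbon of a ring double bond, next to C5 and one atom beyond C6, the atom bonded to C8. On the right-hand side it stands on the same carbon, now double-bonded to C9 and next to C5, the atom bonded to C8.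

The four numbers rest on the structures optimised in the gas phase; either member's reaction energy is a difference between the reactant and the product, each at its lowest located minimum: right-hand side less left-hand side; lower means more negative or less positive, and a lower member is named only where the two differ by more than 1.0 kcal/mol; neither the kind of energy nor the level changes: each number is an electronic reaction energy at B3LYP-D3(BJ)/def2-SVP.

In the gas phase the reaction energy of the 2-pyridyl member is -6.7 kcal/mol and that of the 2-furyl member -5.8 kcal/mol; with a difference of 0.9 kcal/mol no lower member is named.

The 2-pyridyl member's reaction energy in a conductor-like polarizable continuum model of acetonitrile amounts to -6.6 kcal/mol, the 2-furyl member's to -5.4 kcal/mol; the difference comes to 1.2 kcal/mol, and the lower value belongs to the 2-pyridyl member.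

The difference, the 2-furyl member's reaction energy less the 2-pyridyl member's, is itself a reaction energy: that of a formal exchange, the 2-furyl member's reaction run forwards and the 2-pyridyl member's run backwards.

As the medium changes, the 2-pyridyl member's reaction energy shifts by +0.1 kcal/mol, the 2-furyl member's by +0.4 kcal/mol; with its sign, the difference is +0.9 kcal/mol before and +1.2 kcal/mol after the change, 0.3 kcal/mol apart.

Within the class (126 counted pairs from 121 reactions), one reaction energy shifts by 0.3 kcal/mol and a pair's difference by 0.2 kcal/mol (median sizes); in eight pairs out of ten the difference changes by 0.6 kcal/mol at most; a lower member can be named in the gas phase in 60 pairs: in the conductor-like model of acetonitrile the same member is lower in 53, the other in none, and the call is too close in 7; the pairs counted for the class include this pair.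

If a pair is a new one of this class, the difference in the conductor-like model of acetonitrile can be put equal to the one in the gas phase, a rule that is off by 0.6 kcal/mol or less eight times out of ten; the ranking is kept in 53 of 60 ranked pairs; a difference changes by 0.2 kcal/mol in the median, a reaction energy on its own shifts by 0.3 kcal/mol: more, though not twice as much; whether the continuum model is right in itself, these counts do not say.

Carried over unchanged, this pair's difference would be off by 0.3 kcal/mol, within the 0.6 kcal/mol allowed; the call is too close in the gas phase; in the conductor-like model of acetonitrile the lower reaction energy belongs to the 2-pyridyl member.

How often such an estimate holds was counted on some computed cases of the class; for further cases it may hold less often.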